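`FC(F)(F)C(F)(F)[c:5]1[cH:4][cH:6][c:11]([O:7][CH2:12][CH:3]=[CH2:2])[cH:9][cH:13]1`

Bonds to make and break: C6-C2 has to form and O7-C12 has to break, in `FC(F)(F)C(F)(F)[c:5]1[cH:4][cH:6][c:11]([O:7][CH2:12][CH:3]=[CH2:2])[cH:9][cH:13]1>>FC(F)(F)C(F)(F)[C:5]1=[CH:4][C@@H:6]([CH2:2][CH:3]=[CH2:12])[C:11](=[O:7])[CH:9]=[CH:13]1`.

The step drawn here, read from left to right, is a Claisen-type [3,3]-sigmatropic rearrangement of an allyl vinyl or allyl aryl ether, sulfide or amine.

Reading the left side: O7 links the ring carbon C11 to a three-carbon chain, with C12 on the oxygen, then C3, then C2 as the terminal carbon of the double bond. C6 is a ring carbon next to C11 and carries a hydrogen. The pentafluoroethyl group stands on C5, opposite C11 in the ring.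

Reading the right side: C6 still holds its hydrogen and now also carries the chain, joined through C2, its other terminal carbon. The oxygen is bonded to C11 alone. C11-O7 rises to a double bond. C12-C3 rises to a double bond, and C3-C2 drops to a single bond. In the ring, C6-C11, C9-C11 and C6-C4 drop to single bonds, C4-C5 and C13-C9 rise to double bonds, and C5-C13 drops to a single bond. The carbocycle stays six-membered on both sides of the arrow, and the pentafluoroethyl group stays where it was.

Conventions for these notes: what follows is electronic energy at B3LYP-D3(BJ)/def2-SVP in the gas phase wherever nothing else is named, with each barrier counted from the minimum at the reactant end of the path. Also, bond orders are Wiberg bond orders in the IAO basis and charges are IAO charges.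

Watch C2 against C6 and O7 against C12: at 4% of the stretch of the path in which the bonds change the electronic energy at B3LYP-D3(BJ)/def2-SVP in the gas phase is 13.7 kcal/mol above the minimum at the reactant end of the path, with C6-C2 at 2.61 Å (bond order 0.05), O7-C12 at 1.51 Å (0.86).

Where does the transition state lie? The transition state comes at 54% of the stretch of the path in which the bonds change. Judged by how far the bond changes have come at the transition state, 55% on average (under 40% early, over 60% late), the transition state is central; the per cent of the stretch says where it lies on the way, which is another measure. The ring holding C6, C11, O7, C12, C3 and C2 at that saddle point is a chair. The calculation gives the step a barrier in electronic energy above the minimum at the reactant end of the path at B3LYP-D3(BJ)/def2-SVP in the gas phase that comes to 34.5 kcal/mol, and next to it stands a barrier in electronic energy above the minimum at the reactant end of the path at ωB97M-V/def2-TZVP//B3LYP-D3(BJ)/def2-SVP in the gas phase that comes to 40.3 kcal/mol.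

Do C6-C2 and O7-C12 change together or one after the other? Along the path C6-C2 lags behind O7-C12. In numbers along the stretch, O7-C12 is half changed at 38% of the stretch of the path in which the bonds change, and C6-C2 is half changed at 62% of that stretch.

Back to the pairs C6 and C2, O7 and C12: at 73% of the stretch of the path in which the bonds change the electronic energy at B3LYP-D3(BJ)/def2-SVP in the gas phase is 31.4 kcal/mol above the minimum at the reactant end of the path, with C6-C2 at 1.98 Å (bond order 0.60), O7-C12 at 2.33 Å (0.12).

The point at 73% of that stretch is not the path's end: its energy stands 17.6 kcal/mol above the minimum at the product end of the path. The step shows a 13.8 kcal/mol reaction energy in electronic energy between the minima at the two ends of the path at B3LYP-D3(BJ)/def2-SVP in the gas phase.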